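`c1ccc(O[C:3](/[CH:6]=[CH:5]\[CH:8]=[CH2:4])=[CH2:7])cc1>>c1ccc(O[C:3]2=[CH:6][CH:5]=[CH:8][CH2:4][CH2:7]2)cc1`

`Fc1cc(F)cc([C:3](/[CH:6]=[CH:5]\[CH:8]=[CH2:4])=[CH2:7])c1>>Fc1cc(F)cc([C:3]2=[CH:6][CH:5]=[CH:8][CH2:4][CH2:7]2)c1`

The two reactions shown share their class: either one, taken from left to right as drawn, is a 6 pi electrocyclic ring closure.

The single change between the two structures is the group on C3: the phenoxy member carries a phenoxy group there, joined through its oxygen, and the 3,5-difluorophenyl member carries a 3,5-difluorophenyl group, joined directly through a ring carbon. The left-hand side of each reaction is an open chain of six carbons with three double bonds, running from the methylene end C7 through C3, C6, C5 and C8 to the methylene end C4. The right-hand side of each is a six-membered carbon ring with two double bonds. The same bonds change in both reactions. C4-C7 forms between the two chain ends, and this new bond closes the ring. C3-C7, C5-C6 and C4-C8 each drop to a single bond. C6-C3 and C8-C5 each rise to a double bond. On both sides the changed group stands on C3, an atom whose bonds change: on the left-hand side C3 is the chain atom next to the end C7, and on the right-hand side it is a ring atom. The benzene ring of the phenoxy group stands one atom further off, beyond the oxygen, and the two fluorines of the 3,5-difluorophenyl group stand further off still, on its ring.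

The four reaction energies are electronic energies, computed for the gas phase; lower means further towards the negative; at 1.0 kcal/mol or less apart, two reaction energies are too close to call; the structures of reactants and products were optimised once, at B3LYP-D3(BJ)/def2-SVP, and both levels use them; right-hand side less left-hand side, taken between the reactant and the product, each at its lowest located minimum: that is either member's reaction energy.

Taken at M06-2X/def2-TZVP, the reaction energy is -20.2 kcal/mol in the phenoxy member's case and -22.0 kcal/mol in the 3,5-difluorophenyl member's: the 3,5-difluorophenyl member is lower in reaction energy by 1.8 kcal/mol.

For the reaction energy at ωB97M-V/def2-TZVP the calculation returns -21.7 kcal/mol for the phenoxy member and -23.0 kcal/mol for the 3,5-difluorophenyl member, so that the 3,5-difluorophenyl member lies 1.3 kcal/mol lower.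

The difference, the 3,5-difluorophenyl member's reaction energy less the phenoxy member's, is what a formal exchange would cost or give: the 3,5-difluorophenyl member's reaction forwards together with the phenoxy member's backwards.

The step from M06-2X/def2-TZVP to ωB97M-V/def2-TZVP changes the reaction energy of the phenoxy member by -1.5 kcal/mol and that of the 3,5-difluorophenyl member by -1.0 kcal/mol; the difference reads -1.8 kcal/mol at M06-2X/def2-TZVP and -1.3 kcal/mol at ωB97M-V/def2-TZVP and so changes by 0.5 kcal/mol.

For 108 pairs from 88 reactions of the class, this change of level shifts a reaction energy by 1.6 kcal/mol and the difference within a pair by 0.3 kcal/mol, median sizes; in eight pairs out of ten the difference changes by at most 0.5 kcal/mol; 57 pairs can be ranked at M06-2X/def2-TZVP, and at ωB97M-V/def2-TZVP the ranking is unchanged in 46, reversed in none and lost, as too close, in 11; that count includes this pair.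

If a further pair from the class is to be judged, take the difference at ωB97M-V/def2-TZVP to be its value at M06-2X/def2-TZVP: within 0.5 kcal/mol of that value eight times out of ten; the lower member stays the lower in 46 of 57 pairs that can be ranked; the 0.3 kcal/mol of a difference compares with 1.6 kcal/mol for a reaction energy on its own: at least double; the accuracy of either level is not what these counts test.

Held against that rule, this pair's difference changes by 0.5 kcal/mol, within the rule's 0.5 kcal/mol; the 3,5-difluorophenyl member stays the lower member, at M06-2X/def2-TZVP and at ωB97M-V/def2-TZVP.

How often such an estimate holds was counted on some computed cases of the class; for further cases it may hold less often.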